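`C[C:9]([O:1][C@H:5](c1ccoc1)[CH:7]=[CH2:4])=[NH:8]`

A: Take the ring of six reacting atoms at the saddle point: O1, C9, N8, C4, C7 and C5. The step as drawn is `C[C:9]([O:1][C@H:5](c1ccoc1)[CH:7]=[CH2:4])=[NH:8]>>C[C:9](=[O:1])[NH:8][CH2:4]/[CH:7]=[CH:5]/c1ccoc1`.

B: Which bonds change around those atoms?

A: N8-C4 forms and O1-C5 breaks. C9-O1 rises to a double bond, and so does C5-C7. N8-C9 drops to a single bond, and so does C7-C4. The five-membered ring with its oxygen stays as drawn on C5, and the methyl group stays on C9.

A: The step drawn here, read from left to right, is a [3,3]-sigmatropic rearrangement of an allylic imidate to an amide (the Overman type).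

B: Where were the structures found?

A: The saddle point and the minima on both sides were optimised at B3LYP-D3(BJ)/def2-SVP. Each other level here is a single point on those structures.

B: Then two things are open. What does going to each other level do to the barrier, and in which direction? And what barrier does each level give?

A: Here the level is B3LYP-D3(BJ)/def2-SVP in the gas phase, energies are told in electronic energy and a barrier is measured from the minimum at the reactant end of the path, save where something else is named. There are three other levels, and we take them one functional after another. Going from B3LYP-D3(BJ)/def2-SVP to B3LYP/6-31G(d)//B3LYP-D3(BJ)/def2-SVP, in electronic energy in the gas phase, moves the barrier, counted from the minimum at the reactant end of the path, by 0.8 kcal/mol: the two values count as about the same.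

B: And the next functional?

A: Going from B3LYP-D3(BJ)/def2-SVP to PBE0-D3(BJ)/def2-SVP//B3LYP-D3(BJ)/def2-SVP, in electronic energy in the gas phase, raises the barrier, counted from the minimum at the reactant end of the path, by 3.3 kcal/mol.

B: And the last of the three?

A: Going from B3LYP-D3(BJ)/def2-SVP to ωB97X-D/def2-TZVP//B3LYP-D3(BJ)/def2-SVP, in electronic energy in the gas phase, raises the barrier, counted from the minimum at the reactant end of the path, by 5.7 kcal/mol.

B: Now the barriers themselves, in that same order of levels.

A: Keeping the structures of the saddle point and of the minima on both sides as B3LYP-D3(BJ)/def2-SVP gave them, the barrier in electronic energy above the minimum at the reactant end of the path in the gas phase is 29.4 kcal/mol at B3LYP-D3(BJ)/def2-SVP, 30.2 kcal/mol at B3LYP/6-31G(d), 32.7 kcal/mol at PBE0-D3(BJ)/def2-SVP and 35.1 kcal/mol at ωB97X-D/def2-TZVP.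

B: What about the two ends of the path, taken against each other?

A: The geometry's own level gives a -23.7 kcal/mol reaction energy between the minima at the two ends of the path, in electronic energy at B3LYP-D3(BJ)/def2-SVP in the gas phase. Next stands a -22.9 kcal/mol reaction energy between the minima at the two ends of the path, in electronic energy at B3LYP/6-31G(d)//B3LYP-D3(BJ)/def2-SVP in the gas phase. Then comes a -24.9 kcal/mol reaction energy between the minima at the two ends of the path, in electronic energy at PBE0-D3(BJ)/def2-SVP//B3LYP-D3(BJ)/def2-SVP in the gas phase. The third single point yields a -22.2 kcal/mol reaction energy between the minima at the two ends of the path, in electronic energy at ωB97X-D/def2-TZVP//B3LYP-D3(BJ)/def2-SVP in the gas phase.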